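The bonds to be made and broken in `C[Si:9](C)(C)[C@@H:7]1[CH:4]=[CH:6][CH:5]=[C:1]1c1ncco1>>C[Si:9](C)(C)[C@H:4]1[CH:7]=[C:1](c2ncco2)[CH:5]=[CH:6]1` are Si9-C4, which forms, and Si9-C7, which breaks: what else changes in the ring, and how high is the barrier of this step?

As drawn, from left to right, this step is a [1,5]-sigmatropic shift of a silyl group around a cyclopentadiene ring.

The reactant is a cyclopentadiene, a ring of five carbon atoms: C7, C4, C6, C5 and C1 in ring order. C7 is the one saturated ring atom. It bears a hydrogen and the trimethylsilyl group, whose silicon is Si9, and its ring neighbours are C4 and C1. The two ring double bonds are C4-C6 and C5-C1. C6-C5 is a single bond, and so is C7-C1. C4, C6 and C5 each bear one hydrogen. C1 bears no hydrogen; its substituent is an oxazole ring, attached through the carbon that stands between the ring nitrogen and the ring oxygen. Si9 carries three methyl groups in both structures.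

The new bond from Si9 goes to C4, the ring neighbour of C7 that does not bear the oxazole ring. Four ring bonds change their order in the same step. C7-C1 rises to a double bond, and C6-C5 rises to a double bond. C4-C6 drops to a single bond, and C5-C1 drops to a single bond.

The product is again a cyclopentadiene. Its saturated ring atom is C4, which bears a hydrogen and the trimethylsilyl group, while C7 now bears one hydrogen as its only substituent.

On geometries from B3LYP-D3(BJ)/def2-SVP throughout: electronic energies in the gas phase, with barriers from the reactant at its lowest located minimum.

From B3LYP-D3(BJ)/def2-SVP to B3LYP-D3(BJ)/def2-TZVP this step's barrier goes from 15.1 kcal/mol to 14.7 kcal/mol: by -0.4 kcal/mol.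

The class's own record, 212 steps computed alike: a median move of -0.1 kcal/mol, eight of ten from -0.5 kcal/mol to +0.3 kcal/mol: this step lies inside that span.

A small median move, -0.1 kcal/mol: on a next step of this class computed alike allow for 0.4 kcal/mol around the barrier at B3LYP-D3(BJ)/def2-SVP with the median added: so near the sum came to the barrier at B3LYP-D3(BJ)/def2-TZVP in eight of ten or more of these steps.

For this step too the sum came within the allowance: 15.0 kcal/mol, 0.3 kcal/mol from its barrier at B3LYP-D3(BJ)/def2-TZVP.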